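The bonds to make and break, in `O=[N+]([O-])c1ccc([S@:7](=O)[O:3][CH2:5][C:2]#[CH:9])cc1>>O=[N+]([O-])c1ccc([S@@:7](=O)([CH:9]=[C:2]=[CH2:5])=[O:3])cc1`, are C9-S7, which forms, and C5-O3, which breaks. The step drawn here, read from left to right, is a [2,3] rearrangement of a propargyl sulfinate to an allenyl sulfone.

Left side, the sulfinate: S7 is a stereocentre with three drawn groups on it, namely a doubly bonded oxygen, the aryl ring and the singly bonded O3. The aryl ring is a benzene ring with a nitro group para to S7. O3 leads on to C5, a methylene carbon, and C5 is joined to C2, one end of the alkyne. The other alkyne end, C9, is the terminal carbon and bears one hydrogen; C2 bears none. Along the chain, C9 lies two bonds from C5, at the opposite end from O3.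

Right side, the sulfone: S7 holds two doubly bonded oxygens, O3 being one of them, beside the aryl ring and C9. The three chain carbons make up the allene: C9 bears its one hydrogen and S7, C2 stands in the middle with no substituent, and C5 is a methylene end. O3-S7 rises to a double bond. C2-C5 rises to a double bond. C9-C2, triple in the sulfinate, is a double bond in the sulfone. At the saddle point the reacting atoms S7, O3, C5, C2 and C9 form a ring of five atoms.

No structure was relaxed in a solvent model: each such model acts on the gas-phase geometries as they are; barriers are told in electronic energy, at B3LYP-D3(BJ)/def2-SVP; each barrier stands above the reactant at its lowest located minimum. From the gas phase to a conductor-like polarizable continuum model of toluene this step's barrier goes from 33.2 kcal/mol to 32.3 kcal/mol; the shift with the change of medium is -0.9 kcal/mol. Across the 79 steps counted in this class, a median shift of -1.0 kcal/mol is found, and a span of -1.6 kcal/mol to -0.7 kcal/mol for eight of ten; this step belongs to those counted and lies within that span. When a further step of the class is taken up, its barrier in the gas phase less 1.0 kcal/mol stands for the one in the conductor-like model of toluene, plus or minus 0.6 kcal/mol, the span's greatest distance from the median; the margin takes up the spread of the shift: how near a continuum model comes to a real solvent is another matter; the margin of this class is larger than half of its median shift (0.6 kcal/mol against 1.0 kcal/mol): in eight of ten counted steps the barrier shifts the same way, by -1.6 kcal/mol at one end and -0.7 kcal/mol at the other. Carried out on this step, the rule gives 33.2 kcal/mol less 1.0 kcal/mol, that is 32.2 kcal/mol; in the conductor-like model of toluene the calculation finds 32.3 kcal/mol, a distance of 0.1 kcal/mol, inside the margin; with nothing taken off the gap would be 0.9 kcal/mol.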